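`O=CC1([CH:2]=[O:6])O[CH2:4]1`

Two bonds have to be dealt with: C4-H4 breaks and O6-H4 forms. That is what the drawn structures demand, and it is worth reading them closely. The reactant `O=CC1([CH:2]=[O:6])O[CH2:4]1` is a three-membered ring of two carbons and one oxygen. One ring carbon carries two aldehyde groups. The other ring carbon, C4, carries H4. In the product `O=C[C@@]1([CH-:2][OH:6])[O+]=[CH:4]1` the former H4 stands on O6, the oxygen of one of the aldehyde groups. O6-C2 drops to a single bond. C2 is drawn with a negative charge, and the ring oxygen is drawn with a positive charge and a double bond to C4. The second aldehyde group is drawn unchanged on both sides.

What does the saddle point look like? There the reacting atoms form a ring of five atoms, through which H4 passes from C4 to O6. The saddle point and the minima on both sides of it were optimised at B3LYP-D3(BJ)/def2-SVP in the gas phase; every other level enters as a single point on those geometries.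

How high is the barrier of this hydrogen shift, and what does each level make of it? Before any energy can be read, its convention must be known: what follows is electronic energy at B3LYP-D3(BJ)/def2-SVP in the gas phase wherever nothing else is named, with each barrier counted from the minimum at the reactant end of the path. With that settled, the calculation finds that on the geometries optimised at B3LYP-D3(BJ)/def2-SVP, the saddle point's and those of the minima on both sides, the barrier in electronic energy above the minimum at the reactant end of the path in the gas phase comes to 103.2 kcal/mol at B3LYP/def2-SVP, 104.4 kcal/mol at M06-2X/def2-TZVP, 103.9 kcal/mol at ωB97M-V/def2-TZVP and 102.7 kcal/mol at B3LYP-D3(BJ)/def2-SVP.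

What does the product cost relative to the reactant? At the geometry's own level the calculation gives a reaction energy of 53.2 kcal/mol in electronic energy between the minima at the two ends of the path at B3LYP-D3(BJ)/def2-SVP in the gas phase. The same functional taken alone yields a reaction energy of 53.7 kcal/mol in electronic energy between the minima at the two ends of the path at B3LYP/def2-SVP//B3LYP-D3(BJ)/def2-SVP in the gas phase. Next comes a reaction energy of 56.4 kcal/mol in electronic energy between the minima at the two ends of the path at M06-2X/def2-TZVP//B3LYP-D3(BJ)/def2-SVP in the gas phase. The remaining level gives a reaction energy of 57.3 kcal/mol in electronic energy between the minima at the two ends of the path at ωB97M-V/def2-TZVP//B3LYP-D3(BJ)/def2-SVP in the gas phase.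

How much does the barrier move when the level is changed? According to the calculation, going from B3LYP-D3(BJ)/def2-SVP to B3LYP/def2-SVP//B3LYP-D3(BJ)/def2-SVP, in electronic energy in the gas phase, moves the barrier, counted from the minimum at the reactant end of the path, by 0.5 kcal/mol, which counts as about the same. For the next functional, going from B3LYP-D3(BJ)/def2-SVP to M06-2X/def2-TZVP//B3LYP-D3(BJ)/def2-SVP, in electronic energy in the gas phase, raises the barrier, counted from the minimum at the reactant end of the path, by 1.7 kcal/mol. For the remaining one, going from B3LYP-D3(BJ)/def2-SVP to ωB97M-V/def2-TZVP//B3LYP-D3(BJ)/def2-SVP, in electronic energy in the gas phase, raises the barrier, counted from the minimum at the reactant end of the path, by 1.2 kcal/mol.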